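What sits on the reacting atoms can be read straight off the drawing: `Fc1c(F)c(F)c([N:7]=[N+:8]=[N-:2])c(F)c1F.CC(=O)[C:3]#[CH:1]>>CC(=O)[c:3]1[n:7](-c2c(F)c(F)c(F)c(F)c2F)[n:8][n:2][cH:1]1`. N7 carries the pentafluorophenyl ring, and N8 links it to N2, the end of the azide chain. C3 carries the acetyl group, and C1 carries a hydrogen. The step drawn here, read from left to right, is a 1,3-dipolar cycloaddition of an azide to an alkyne. Partner A is `[N-:2]=[N+:8]=[N:7]c1c(F)c(F)c(F)c(F)c1F`, which bears N2, N7 and N8, and partner B is `[CH:1]#[C:3]C(C)=O`, which bears C1 and C3. Two bonds form, N7-C3 and N2-C1. The product holds a five-membered ring of three nitrogens and two carbons.

What might one infer from those groups alone? The forecaster reasoned that the pentafluorophenyl ring would make the azide a weaker nucleophile than an ordinary aryl azide. It reasoned that the ketone would make the alkyne electron-poor, with C1 as the electrophilic end. The forecaster concluded that neither partner would donate well, and that the barrier should sit above those of the best-matched azide and alkyne pairs. Which end of the azide should bond more readily? The forecaster thought that N2 would be the more exposed end, and mistook it for the more nucleophilic end, which in an azide is the substituted nitrogen, here N7. It expected N2-C1 to be the further along of the two forming bonds at the transition state, and it expected N7-C3 to trail as the longer bond.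

Those are expectations, and the geometry has to answer them. How long are the two forming bonds at the saddle point? The optimised structure has N7-C3 at 2.24 Å and N2-C1 at 2.06 Å at the transition state. Take N7-C3 on its own: the forecast of 2.30 Å for N7-C3 proved 0.06 Å too long, which counts as a hit. The forecast of 2.18 Å for N2-C1 proved 0.12 Å too long, which counts as a hit. A length needs its end point: the path ends with N7-C3 at 1.37 Å at the product end of the path and N2-C1 at 1.36 Å.

A word on the next quantities: the charges are IAO charges and the bond orders are of Wiberg's kind, in the IAO basis, at B3LYP-D3(BJ)/def2-SVP. How far has each bond come in those terms? At the saddle point the calculation has an N7-C3 bond order of 0.23 at the transition state and an N2-C1 bond order of 0.36. N7-C3 stands at 19% of its change in bond order, and N2-C1 stands at 26% of its change in bond order. The two forming bonds have made 23% of their change in bond order on average. Where does that place the saddle point between the two ends? This is an early transition state, and the path runs in one stage. The blind forecast that N2-C1 would be further along than N7-C3 at the transition state has the numbers leaning in its favour: they put N2-C1 ahead, though not by enough on every measure for a firm call.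

How high is the barrier itself? The setting, unless another is named: free energy (harmonic, 1 atm), ωB97M-V/def2-TZVP//B3LYP-D3(BJ)/def2-SVP, the gas phase, with a barrier measured from the complex of the two partners. The climb comes out as a 24.0 kcal/mol barrier at ωB97M-V/def2-TZVP//B3LYP-D3(BJ)/def2-SVP in the gas phase, in free energy (harmonic, 1 atm), above the complex of the two partners. The blind forecast of 27.0 kcal/mol for the barrier in free energy (harmonic, 1 atm) above the complex of the two partners at ωB97M-V/def2-TZVP//B3LYP-D3(BJ)/def2-SVP in the gas phase proved 3.0 kcal/mol too high. In electronic energy, what does it cost to bend each partner into shape? The electronic distortion energy of partner B at B3LYP-D3(BJ)/def2-SVP in the gas phase, 7.0 kcal/mol, is smaller than that of partner A, 19.3 kcal/mol. The 19.3 kcal/mol of electronic energy to distort partner A, the 7.0 kcal/mol of electronic energy to distort partner B and the electronic interaction energy of -18.4 kcal/mol between them add up to the barrier of 7.9 kcal/mol in electronic energy above the separated molecules at B3LYP-D3(BJ)/def2-SVP in the gas phase. Where does the step end? The calculation arrives at a -60.7 kcal/mol reaction energy at ωB97M-V/def2-TZVP//B3LYP-D3(BJ)/def2-SVP in the gas phase, in free energy (harmonic, 1 atm), between the minima at the two ends of the path.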